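`[CH3:9][OH:6].CC(C)(c1ccccn1)[CH:1]=[O:5]>>[CH2:9]=[O:6].CC(C)(c1ccccn1)[CH2:1][OH:5]`

`[CH3:9][OH:6].CC(C)(c1cccc(Cl)c1)[CH:1]=[O:5]>>[CH2:9]=[O:6].CC(C)(c1cccc(Cl)c1)[CH2:1][OH:5]`

One class holds both reactions shown: taken from left to right as drawn, either one is an uncatalysed transfer of two hydrogens from an alcohol to a carbonyl group.

The single change between the two structures is one ring: a 2-pyridyl group in the 2-pyridyl member, a 3-chlorophenyl group in the 3-chlorophenyl member. The left-hand side of each reaction holds methanol and an aldehyde whose carbonyl carbon C1 is double-bonded to O5 and joined to a quaternary carbon, which also bears two methyl groups and the ring. The right-hand side holds formaldehyde and a primary alcohol, with O5 as its hydroxyl oxygen on C1. In both members, H9-C1 and H6-O5 are new bonds, while H9-C9 and O6-H6 are lost. C1-O5 drops to a single bond, and C9-O6 rises to a double bond. The ring stands on the quaternary carbon on both sides of each reaction, so the ring atom of attachment lies two bonds from C1 and three bonds from O5. In the 2-pyridyl member, the ring nitrogen is directly bonded to that ring atom. In the 3-chlorophenyl member, the chlorine stands on the ring carbon two ring bonds away from it.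

A difference of 1.0 kcal/mol or less is too close to call; above that, the lower reaction energy is the more negative or less positive one; reactants and products keep the structures optimised at B3LYP-D3(BJ)/def2-SVP, at whichever level their energy is computed; the reaction energies compared are electronic ones, for the gas phase; a reaction energy is, for both members, the difference between the separate, relaxed molecules of the two sides, left-hand side subtracted from right-hand side.

At B3LYP-D3(BJ)/def2-SVP, 0.4 kcal/mol is computed as the reaction energy of the 2-pyridyl member, 4.2 kcal/mol as that of the 3-chlorophenyl member; the 2-pyridyl member's reaction energy is the lower of the two, by 3.8 kcal/mol.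

The 2-pyridyl member has a reaction energy of 2.4 kcal/mol at ωB97M-V/def2-TZVP, the 3-chlorophenyl member one of 4.3 kcal/mol: the 2-pyridyl member is lower in reaction energy by 1.9 kcal/mol.

The difference, the 3-chlorophenyl member's reaction energy less the 2-pyridyl member's, is itself a reaction energy: that of a formal exchange, the 3-chlorophenyl member's reaction run forwards and the 2-pyridyl member's run backwards.

The step from B3LYP-D3(BJ)/def2-SVP to ωB97M-V/def2-TZVP changes the reaction energy of the 2-pyridyl member by +2.0 kcal/mol and that of the 3-chlorophenyl member by +0.1 kcal/mol; the difference between the two changes by 1.9 kcal/mol, from +3.8 kcal/mol to +1.9 kcal/mol.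

From 225 reactions of this class 249 pairs were formed and counted: signs aside, the median is 0.6 kcal/mol for a reaction energy's shift and 0.5 kcal/mol for a difference's change, and 1.2 kcal/mol bounds the change in eight pairs out of ten; a lower member is named at B3LYP-D3(BJ)/def2-SVP in 157 pairs; at ωB97M-V/def2-TZVP that member stays lower in 139, gives way in none, and the call is too close in 18; this pair was itself counted.

Looking ahead to the next pair of this class, the difference at ωB97M-V/def2-TZVP can be put equal to the one at B3LYP-D3(BJ)/def2-SVP, a rule that is off by 1.2 kcal/mol or less eight times out of ten; of the 157 ranked pairs the ranking survives in 139; single reaction energies are shifted more, but less than twice as much: 0.6 kcal/mol against 0.5 kcal/mol in the median; agreement between the two settings is counted; the accuracy of either level is a separate matter.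

Carried over unchanged, this pair's difference would be off by 1.9 kcal/mol, outside the 1.2 kcal/mol allowed; the 2-pyridyl member stays the lower member, at B3LYP-D3(BJ)/def2-SVP and at ωB97M-V/def2-TZVP.

How often such an estimate holds was counted on some computed cases of the class; for further cases it may hold less often.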